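`CCO[C@@H:5]([CH:7]=[CH2:2])[O:3][C:1](OC)=[CH2:9]`

Two bonds carry this step. C9-C2 forms, joining the methylene end of the ketene acetal to the terminal carbon of the vinyl group, and O3-C5 breaks, cutting the acetal carbon free of the oxygen that held the two parts of the molecule to each other. The rest is read off the drawing. C1-O3 rises to a double bond and becomes the carbonyl of a methyl ester. C5-C7 rises to a double bond and becomes an enol ether that still bears the ethoxy group. C9-C1 drops to a single bond, and C7-C2 drops to a single bond. The starting material is `CCO[C@@H:5]([CH:7]=[CH2:2])[O:3][C:1](OC)=[CH2:9]` and the product is `CCO/[CH:5]=[CH:7]/[CH2:2][CH2:9][C:1](OC)=[O:3]`; nothing is added and nothing leaves, so this is a rearrangement within one molecule.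

At the saddle point the reacting atoms C1, O3, C5, C7, C2 and C9 form a ring of six atoms, and the calculation finds it as a chair. The geometries of the saddle point and of the minima on both sides were optimised at B3LYP-D3(BJ)/def2-SVP in the gas phase; every other level is a single point on those geometries.

What I want to know as someone who plans to use such a number is plain. How high is the barrier, and how does the figure differ when the energy is evaluated at another level? A word on bookkeeping comes before any energy: barriers are counted from the reactant at its lowest located minimum; unless something else is named they are given in electronic energy, in the gas phase, at B3LYP-D3(BJ)/def2-SVP.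

As for the height of the barrier, on the geometries optimised at B3LYP-D3(BJ)/def2-SVP, the saddle point's and those of the minima on both sides, the barrier in electronic energy above the reactant at its lowest located minimum in the gas phase comes to 15.8 kcal/mol at B3LYP-D3(BJ)/def2-SVP, 21.5 kcal/mol at M06-2X/6-311+G(d,p), 22.1 kcal/mol at M06-2X/def2-TZVP and 21.9 kcal/mol at ωB97X-D/def2-SVP.

Then the reaction energy. How much energy separates the ester from the ketene acetal? The geometry's own level gives a reaction energy of -36.5 kcal/mol in electronic energy between the separate, relaxed molecules of the two sides at B3LYP-D3(BJ)/def2-SVP in the gas phase. Next comes a reaction energy of -35.2 kcal/mol in electronic energy between the separate, relaxed molecules of the two sides at M06-2X/6-311+G(d,p)//B3LYP-D3(BJ)/def2-SVP in the gas phase. With the other basis set the result is a reaction energy of -34.2 kcal/mol in electronic energy between the separate, relaxed molecules of the two sides at M06-2X/def2-TZVP//B3LYP-D3(BJ)/def2-SVP in the gas phase. The remaining level returns a reaction energy of -38.2 kcal/mol in electronic energy between the separate, relaxed molecules of the two sides at ωB97X-D/def2-SVP//B3LYP-D3(BJ)/def2-SVP in the gas phase.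

Now the shifts of the barrier against the geometry's own level, in the same order. In electronic energy in the gas phase, the change from B3LYP-D3(BJ)/def2-SVP to M06-2X/6-311+G(d,p)//B3LYP-D3(BJ)/def2-SVP raises the barrier, counted from the reactant at its lowest located minimum, by 5.7 kcal/mol. In electronic energy in the gas phase, the change from B3LYP-D3(BJ)/def2-SVP to M06-2X/def2-TZVP//B3LYP-D3(BJ)/def2-SVP raises the barrier, counted from the reactant at its lowest located minimum, by 6.3 kcal/mol. In electronic energy in the gas phase, the change from B3LYP-D3(BJ)/def2-SVP to ωB97X-D/def2-SVP//B3LYP-D3(BJ)/def2-SVP raises the barrier, counted from the reactant at its lowest located minimum, by 6.1 kcal/mol.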